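`C1CCC([C:3]([CH:9]=[C:4]=[O:7])=[O:8])C1.C[C:6]#[CH:1]`

If the group on C3 is exchanged and nothing else, what happens to the barrier, and what happens at the transition state? A careful answer has to begin with the structures. The cyclopentyl member is drawn as `C1CCC([C:3]([CH:9]=[C:4]=[O:7])=[O:8])C1.C[C:6]#[CH:1]>>C[c:6]1[c:4](=[O:7])[cH:9][c:3](C2CCCC2)[o:8][cH:1]1`. The isopropoxy member starts from `CC(C)O[C:3](=[O:8])[CH:9]=[C:4]=[O:7]` and takes the same partner, `C#CC`. In the one, C3 carries a cyclopentyl ring, joined through a carbon atom; in the other, it carries an isopropoxy group, joined through an oxygen atom. The rest of the atoms that react are labelled alike.

Where does the change sit relative to the reacting atoms? Two bonds form, O8-C1 and C4-C6, and C3 is in neither of them. C3 is still a reacting atom: O8-C3 drops to a single bond, and C3-C9 rises to a double bond. C9-C4 drops to a single bond as well, and C1-C6 drops from a triple to a double bond. The group therefore stands on an atom whose bonds change only in order, and that atom is directly bonded to O8, which gains a bond.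

Three things have to be known. Does the barrier respond to a group in this position? Has O8-C1, one atom from the group, come as far in one member as in the other? And has C4-C6, which begins two bonds from C3, done the same?

The barrier comes into view once its terms are clear: what follows is electronic energy at ωB97M-V/def2-TZVP on geometries from B3LYP-D3(BJ)/def2-SVP in the gas phase wherever nothing else is named, with each barrier counted from the separated molecules. In the calculation, going from the cyclopentyl member to the isopropoxy member raises the barrier in electronic energy above the separated molecules at ωB97M-V/def2-TZVP//B3LYP-D3(BJ)/def2-SVP in the gas phase by 1.6 kcal/mol, from 25.8 kcal/mol to 27.4 kcal/mol.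

That is one number for the whole step. The next thing to know is how far each bond has come at the saddle point, and that needs a scale: the bond orders are of Wiberg's kind, in the IAO basis, at B3LYP-D3(BJ)/def2-SVP. For the place of the saddle point on the path, the transition state is early in both members. Now the two new bonds, O8-C1 and then C4-C6, and the evenness of their change: the two members are about the same in the mean share of their change in bond order that the two forming bonds have made, the share of its change in bond order that O8-C1 has made, the share of its change in bond order that C4-C6 has made and the synchronicity, all at the transition state.

A barrier leaves open where the step ends. What do the two products come to? As computed, the reaction energy in electronic energy between the separate, relaxed molecules of the two sides at ωB97M-V/def2-TZVP//B3LYP-D3(BJ)/def2-SVP in the gas phase for the cyclopentyl member, -56.3 kcal/mol, is lower than that for the isopropoxy member, -42.3 kcal/mol.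

One check remains: does the barrier look the same with the method that supplied the geometries? The barrier in electronic energy above the separated molecules at B3LYP-D3(BJ)/def2-SVP in the gas phase for the cyclopentyl member, 18.1 kcal/mol, and that for the isopropoxy member, 19.0 kcal/mol, are about the same.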